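`C[C:8](=[O:2])/[CH:5]=[C:6](/C=O)[CH3:1]`

Let us look at what sits on the reacting atoms as drawn. C1 is a methyl carbon on C6, and C6 also carries an aldehyde group. C6 is double-bonded to C5, and C5 is joined to C8, the ketone carbon, which holds O2 and a second methyl group. H1 is one of the hydrogens on C1.

Here is the step on the board: `C[C:8](=[O:2])/[CH:5]=[C:6](/C=O)[CH3:1]>>C/[C:8]([OH:2])=[CH:5]/[C:6](C=O)=[CH2:1]`. The step drawn here, read from left to right, is a [1,5] sigmatropic shift of hydrogen from a methyl group, cis to the carbonyl group, to the oxygen of an enone or enal, giving a dienol. Reading the two sides against each other, the H1-C1 bond breaks and the H1-O2 bond forms. In the same step C1-C6 rises to a double bond and C5-C8 rises to a double bond, while C6-C5 drops to a single bond and C8-O2 drops to a single bond. On the right O2 carries the former H1, and the aldehyde group stays on C6.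

What should we make of this before any energy goes up? The forecaster reasoned that breaking the H1-C1 bond would be the main cost. It reasoned that forming the H1-O2 bond would recover a good deal of that cost. The forecaster thought that conjugative stabilization should lower the barrier somewhat. The forecaster reasoned that the step would end uphill because the carbon-oxygen double bond lost would be much stronger than the carbon-carbon double bond gained. It expected the extra conjugation in the product to make up for only part of that.

For everything that follows, energies are given in electronic energy at ωB97M-V/def2-TZVP//B3LYP-D3(BJ)/def2-SVP in the gas phase and a barrier is counted from the reactant at its lowest located minimum, unless something else is named. How high is the saddle point, then? The calculation gives a 33.1 kcal/mol barrier above the reactant at its lowest located minimum, in electronic energy at ωB97M-V/def2-TZVP//B3LYP-D3(BJ)/def2-SVP in the gas phase. The blind forecast of 36.0 kcal/mol for the barrier in electronic energy above the reactant at its lowest located minimum at ωB97M-V/def2-TZVP//B3LYP-D3(BJ)/def2-SVP in the gas phase came out 2.9 kcal/mol too high.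

Where do we start the count? The path has a minimum of its own at the reactant end, and that is a second place to stand. From that minimum we read a 31.0 kcal/mol barrier above the minimum at the reactant end of the path, in electronic energy at ωB97M-V/def2-TZVP//B3LYP-D3(BJ)/def2-SVP in the gas phase.

Now we leave the geometries alone and put the same question to other levels of theory. With the saddle point and the minima on both sides kept as optimised at B3LYP-D3(BJ)/def2-SVP, the barrier in electronic energy above the reactant at its lowest located minimum in the gas phase comes to 29.7 kcal/mol at B3LYP-D3(BJ)/def2-SVP, 31.0 kcal/mol at B3LYP-D3(BJ)/def2-TZVP, 35.0 kcal/mol at M06-2X/6-31G(d), 33.1 kcal/mol at ωB97X-D/def2-TZVP and 33.1 kcal/mol at ωB97M-V/def2-TZVP. We can also take each level against the level of the geometries, one at a time. First on the board, from B3LYP-D3(BJ)/def2-SVP to B3LYP-D3(BJ)/def2-TZVP//B3LYP-D3(BJ)/def2-SVP the barrier, counted from the reactant at its lowest located minimum, rises by 1.3 kcal/mol; both barriers are in electronic energy in the gas phase. Next, from B3LYP-D3(BJ)/def2-SVP to ωB97X-D/def2-TZVP//B3LYP-D3(BJ)/def2-SVP the barrier, counted from the reactant at its lowest located minimum, rises by 3.4 kcal/mol; both barriers are in electronic energy in the gas phase. Then, from B3LYP-D3(BJ)/def2-SVP to M06-2X/6-31G(d)//B3LYP-D3(BJ)/def2-SVP the barrier, counted from the reactant at its lowest located minimum, rises by 5.3 kcal/mol; both barriers are in electronic energy in the gas phase.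

Solvent comes last, and we stay with the level of the geometries for it. At B3LYP-D3(BJ)/def2-SVP, in electronic energy, a conductor-like polarizable continuum model of acetonitrile in place of the gas phase raises the barrier, counted from the reactant at its lowest located minimum, by 1.6 kcal/mol. With the other model of that solvent, at B3LYP-D3(BJ)/def2-SVP, in electronic energy, the SMD (solvation model based on density) continuum model of acetonitrile in place of the gas phase raises the barrier, counted from the reactant at its lowest located minimum, by 1.6 kcal/mol. Turning to the second solvent, at B3LYP-D3(BJ)/def2-SVP, in electronic energy, a conductor-like polarizable continuum model of toluene in place of the gas phase moves the barrier, counted from the reactant at its lowest located minimum, by 0.8 kcal/mol: the two values count as about the same. Then, at B3LYP-D3(BJ)/def2-SVP, in electronic energy, the SMD (solvation model based on density) continuum model of toluene in place of the gas phase moves the barrier, counted from the reactant at its lowest located minimum, by 0.8 kcal/mol: the two values count as about the same.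

Where does the step lead? The step ends with a 5.1 kcal/mol reaction energy between the reactant and the product, each at its lowest located minimum, in electronic energy at ωB97M-V/def2-TZVP//B3LYP-D3(BJ)/def2-SVP in the gas phase. The blind forecast of 9.0 kcal/mol for the reaction energy in electronic energy between the reactant and the product, each at its lowest located minimum at ωB97M-V/def2-TZVP//B3LYP-D3(BJ)/def2-SVP in the gas phase came out 3.9 kcal/mol too high. The path has a 7.8 kcal/mol reaction energy between the minima at the two ends of the path, in electronic energy at ωB97M-V/def2-TZVP//B3LYP-D3(BJ)/def2-SVP in the gas phase. We also note an 8.3 kcal/mol reaction energy between the minima at the two ends of the path, in electronic energy at B3LYP-D3(BJ)/def2-SVP in the gas phase.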